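How far along its path does the saddle point of this step lie, and where does that stand among steps of its class?

Begin at the reactant end of the path, where every bond is as drawn: the molecule there is `FC(F)(F)OC[CH2:7][N+:1]#[C-:5]`, and the other end of the path is `FC(F)(F)OC[CH2:7][C:5]#[N:1]`.

The step drawn here, read from left to right, is a rearrangement of an isocyanide to a nitrile.

Let us read the two structures patiently, atom by atom. In the reactant, C7 is a methylene carbon with two hydrogens, and its other two bonds go to N1 and to a second, unlabelled methylene carbon. N1 bears a formal positive charge and is joined by a triple bond to C5. C5 is the terminal carbon of the chain and bears a formal negative charge. C5 has N1 as its one neighbour, and N1 has C7 and C5 as its two neighbours.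

Now walk along the chain from C7. The unlabelled methylene carbon comes next, then an oxygen, and that oxygen carries a trifluoromethyl group with its three fluorine atoms. The oxygen stands two bonds away from C7, and the three fluorine atoms all sit on the carbon at the far side of that oxygen. C7 bears no group other than this chain, and neither N1 nor C5 bears any group at all.

Turn to the product. C7 is again a methylene carbon with two hydrogens, but its partner on the reacting side is now C5. N1 has become the terminal atom, joined to C5 by a triple bond, and the drawing shows no formal charges. The two ends of the path hold the same atoms, and the second methylene carbon, the oxygen and the trifluoromethyl group are drawn alike on both sides.

Two bonds therefore make up the whole change: C7-C5 forms, and C7-N1 breaks. The triple bond between N1 and C5 is drawn as a triple bond at both ends. At the saddle point, how far has C7-C5 formed, and how far has C7-N1 broken?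

At B3LYP-D3(BJ)/def2-SVP in the gas phase: electronic energies, counted from the minimum at the reactant end of the path; a bond's progress is the share made of its change in Wiberg bond order between the path's two ends.

The barrier comes to 43.3 kcal/mol, the reaction energy to -20.5 kcal/mol.

The saddle point in numbers: C7-C5 1.79 Å (bond order 0.54) and C7-N1 1.83 Å (bond order 0.47).

52%: so far, on the mean, the two forming and breaking bonds have come at the saddle point; over 195 steps of the class, computed alike, the median is 61%, and the middle eight tenths run from 53% to 62%: this step lies at the lower edge of that span.

Three classes, computed alike and ordered by their median reaction energies, each with that median and, behind it, the median of how far the bonds have come at its saddle points: a Diels-Alder reaction with an alkyne as the dienophile, 78 steps: -54.9 kcal/mol, 29%; this step's class, 195 steps: -19.3 kcal/mol, 61%; a Nazarov cyclisation, 34 steps: -2.8 kcal/mol, 45%.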